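The question is to follow the reaction `C[C:9]([O:6][CH2:4][C:3](c1ccc([N+](=O)[O-])cc1)=[CH2:1])=[S:8]>>C[C:9](=[O:6])[S:8][CH2:1][C:3](c1ccc([N+](=O)[O-])cc1)=[CH2:4]` from its reactant end to its product end, and to state where its transition state lies and how high its barrier is.

The ring in which the bonds change has six atoms: S8, C9, O6, C4, C3 and C1, taken in that order around it. The step drawn here, read from left to right, is a concerted [3,3] rearrangement of an O-allylic thiono compound to the S-allylic thiolo compound.

In the reactant, C9 carries a methyl group, a double bond to S8 and a single bond to O6. O6 is joined to the methylene carbon C4, and C4 to C3. C3 bears the para-nitrophenyl ring and a double bond to the terminal methylene carbon C1. The chain of these atoms has S8 at one end and C1 at the other, so the ring closes between those two. Two bonds change outright in the drawing: S8-C1 forms and O6-C4 breaks. Within the chain, C9-O6 rises to a double bond and S8-C9 drops to a single bond, while C4-C3 rises to a double bond and C3-C1 drops to a single bond. In the product, C9 thus has a double bond to O6 and a single bond to S8, S8 is joined to C1, and C4 is the terminal methylene carbon. The para-nitrophenyl ring remains on C3 and the methyl group on C9.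

Two matters are open: the place of the transition state on the path and the height of the barrier. Two conventions apply. What follows is electronic energy at B3LYP-D3(BJ)/def2-SVP in the gas phase wherever nothing else is named, with each barrier counted from the minimum at the reactant end of the path. Bond orders are Wiberg bond orders in the IAO basis. The path runs in one stage.

On the climb, look at S8 and C1, the atoms of the new bond, and at O6 and C4, the atoms of the old one: 26% into the stretch of the path in which the bonds change, the electronic energy at B3LYP-D3(BJ)/def2-SVP in the gas phase stands at 28.0 kcal/mol above the minimum at the reactant end of the path; S8-C1 is 2.59 Å long (bond order 0.23), O6-C4 is 1.77 Å long (0.58). Where does the transition state lie? The transition state lies at 33% of the stretch of the path in which the bonds change. At that saddle point the ring is a chair: its atoms lie roughly as in the chair form of cyclohexane.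

How high is the barrier? The calculation finds a 28.9 kcal/mol barrier in electronic energy above the minimum at the reactant end of the path at B3LYP-D3(BJ)/def2-SVP in the gas phase. Beside it stands a 32.6 kcal/mol barrier in electronic energy above the minimum at the reactant end of the path at ωB97M-V/def2-TZVP//B3LYP-D3(BJ)/def2-SVP in the gas phase. How far has the change in bond order gone at the transition state? The two forming and breaking bonds have made 41% of their change in bond order at the transition state, on average: by that measure (under 40% early, over 60% late) it is central; where it lies on the way, in per cent of the stretch, is another measure.

Turn again to S8-C1 and O6-C4, now on the product side of the transition state: 76% into the stretch of the path in which the bonds change, the electronic energy at B3LYP-D3(BJ)/def2-SVP in the gas phase stands at 14.9 kcal/mol above the minimum at the reactant end of the path; S8-C1 is 2.18 Å long (bond order 0.77), O6-C4 is 2.31 Å long (0.07). The point at 76% of that stretch is not the path's end: its energy stands 26.7 kcal/mol above the minimum at the product end of the path. The step has a -11.8 kcal/mol reaction energy in electronic energy between the minima at the two ends of the path at B3LYP-D3(BJ)/def2-SVP in the gas phase.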